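`C/[N+:2]([CH2-:1])=[CH:3]/c1ccccc1.CC(=O)[C:6]#[CH:8]`

The ring in which the bonds change has five atoms, C1, N2, C3, C8 and C6, and the reaction that closes it is drawn as `C/[N+:2]([CH2-:1])=[CH:3]/c1ccccc1.CC(=O)[C:6]#[CH:8]>>CC(=O)[C:6]1=[CH:8][C@@H:3](c2ccccc2)[N:2](C)[CH2:1]1`. The step drawn here, read from left to right, is a 1,3-dipolar cycloaddition of an azomethine ylide to an alkyne.

Two molecules stand on the left. The first, `[CH2-:1]/[N+:2](C)=[CH:3]\c1ccccc1`, is the ylide, an open chain of three heavy atoms, C1, N2 and C3, in which N2 carries a formal positive charge and C1 a formal negative charge. C1 is a methylene end with two hydrogens. C3 bears a phenyl group and one hydrogen, and a double bond joins it to N2, which bears a methyl group. The second, `[CH:8]#[C:6]C(C)=O`, is a terminal alkyne with a triple bond between C6 and C8: C8 bears one hydrogen, and C6 bears an acetyl group. One molecule stands on the right, `CC(=O)C1=C[C@@H](c2ccccc2)N(C)C1`, with no formal charge on any atom.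

Two bonds are new on that side. C3-C8 forms between the phenyl-bearing carbon and the hydrogen-bearing alkyne carbon. C1-C6 forms between the methylene end and the acetyl-bearing alkyne carbon. The drawing shows no bond that breaks outright. C3-N2 drops to a single bond, and C8-C6 drops to a double bond. C3 carries four different groups in the product and is drawn as one stereoisomer.

The class is one in which two molecules become one; each reaction energy is the difference between the separate, relaxed molecules of the two sides: what the product side has, less what the reactant side has; the geometries, the harmonic frequencies and the energies all come from one level, B3LYP-D3(BJ)/def2-SVP in the gas phase; free energies are for ideal gases at 298.15 K, each species at 1 atm. This step has an electronic reaction energy of -87.1 kcal/mol; in free energy it stands at -68.8 kcal/mol: a correction of +18.3 kcal/mol. The entropy term alone comes to +14.8 kcal/mol: the product is one molecule where two moved and turned freely, and that motion is now vibration; beside the entropy term stands +3.5 kcal/mol of zero-point energy and thermal enthalpy. Over all 22,021 computed steps in which two molecules become one, whatever their class, none larger than 28 non-hydrogen atoms, the median correction is +18.1 kcal/mol, four in five from +16.1 kcal/mol to +19.7 kcal/mol; without a class to go by, the estimate is the electronic reaction energy plus 18.1 kcal/mol, give or take 2.0 kcal/mol. That count is mostly of cycloadditions, though, and a whole class of any kind can lie outside its margin, often at about 15 kcal/mol. The 482 steps counted for this class have their median correction at +17.9 kcal/mol, and four in five of the corrections lie between +16.3 kcal/mol and +19.5 kcal/mol; the step told here stands inside that range. On a further step of the class the estimate of the reaction energy in free energy is its electronic reaction energy plus 17.9 kcal/mol, give or take 1.6 kcal/mol, as far as that range reaches from the median; both margins are on the correction between the two kinds of energy, neither on the level's own error. This step by the coarser rule: -69.0 kcal/mol, against -68.8 kcal/mol from the calculation, a gap of 0.2 kcal/mol, inside that rule's margin of 2.0 kcal/mol. With the class known, -87.1 kcal/mol plus 17.9 kcal/mol comes to -69.2 kcal/mol, which leaves 0.4 kcal/mol to the computed -68.8 kcal/mol, inside the class's margin of 1.6 kcal/mol; on this step the rule by the count of molecules is the closer of the two.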